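In this case the reacting atoms can be read directly off the drawn structures. The first reactant, `[CH2:5]=[N+:4](C)[N-:7]C(C)=O`, has an acetyl group attached directly to N7, the nitrogen that bears the formal negative charge. Next to N7 stands N4, which bears the formal positive charge and a methyl group and is double-bonded to the methylene carbon C5. C5 itself carries only hydrogens. The second reactant, `[CH:8]#[C:2]C(F)(F)F`, is an alkyne with a trifluoromethyl group on C2 and a hydrogen on C8.

C5 and N7 are the two ends that can bond to the alkyne, and the alkyne has two distinct carbons to offer them. That gives a fork with two orientations. On the path named substituted carbon at nitrogen, `CC(=O)[N-:7][N+:4](C)=[CH2:5].FC(F)(F)[C:2]#[CH:8]>>CC(=O)[N:7]1[N:4](C)[CH2:5][CH:8]=[C:2]1C(F)(F)F`, the new bonds are C5-C8 and N7-C2, and the trifluoromethyl-bearing carbon ends up bonded to N7 in `CC(=O)N1C(C(F)(F)F)=CCN1C`. On the path named substituted carbon at carbon, `CC(=O)[N-:7][N+:4](C)=[CH2:5].FC(F)(F)[C:2]#[CH:8]>>CC(=O)[N:7]1[N:4](C)[CH2:5][C:2](C(F)(F)F)=[CH:8]1`, the new bonds are C5-C2 and N7-C8, and the same carbon ends up bonded to C5 in `CC(=O)[N:7]1[CH:8]=[C:2](C(F)(F)F)[CH2:5][N:4]1C`. Each product as drawn holds a five-membered ring. On both paths C5-N4 drops to a single bond, and the triple bond between C2 and C8 drops to a double bond.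

From the structures alone, one would expect the frontier orbitals of the two reactants to set the orientation. The forecaster reasoned that the acetyl group would pull the lone pair of N7 into the carbonyl and leave N7 a poor nucleophile. It mistook C5 for the nucleophilic end, with the larger coefficient in the filled orbital; in an azomethine imine such as this one, that end is the terminal nitrogen, N7. The forecaster thought that the trifluoromethyl group would polarize the triple bond and place the larger lobe of the empty orbital on C8. In the forecaster's view, the best match would pair C5 with C8 and close N7 onto C2. The forecaster expected that the substituted carbon at nitrogen path would have the lower barrier, and it guessed a definite gap between the two paths.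

Unless something else is named, an energy here is an electronic energy at ωB97M-V/def2-TZVP on geometries from B3LYP-D3(BJ)/def2-SVP in the gas phase, and a barrier is counted from the separated molecules. The blind forecast that the substituted carbon at nitrogen path would have the lower barrier does not hold: the barrier in electronic energy above the separated molecules at ωB97M-V/def2-TZVP//B3LYP-D3(BJ)/def2-SVP in the gas phase on the substituted carbon at nitrogen path, 10.0 kcal/mol, is higher than that on the substituted carbon at carbon path, 6.9 kcal/mol. As for the size of the gap, the blind forecast of 3.0 kcal/mol for the gap by which the substituted carbon at nitrogen path would lie below the other, both barriers taken in electronic energy above the separated molecules at ωB97M-V/def2-TZVP//B3LYP-D3(BJ)/def2-SVP in the gas phase, came out 6.1 kcal/mol too large. In the calculation, the substituted carbon at carbon path is favoured over the substituted carbon at nitrogen path, of the paths computed, and the barrier in electronic energy above the separated molecules at ωB97M-V/def2-TZVP//B3LYP-D3(BJ)/def2-SVP in the gas phase of the substituted carbon at carbon path lies 3.1 kcal/mol below that of the substituted carbon at nitrogen path.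

The next question is what the two saddle points look like, beginning with the new bonds. The charges are IAO charges and the bond orders are of Wiberg's kind, in the IAO basis, at B3LYP-D3(BJ)/def2-SVP. C5-C8 has made 27% of its change in bond order at the transition state of the substituted carbon at nitrogen path, and N7-C2 has made 19% of its change in bond order. In the rival orientation, C5-C2 has made 21% of its change in bond order at the transition state of the substituted carbon at carbon path, and N7-C8 has made 21% of its change in bond order. Put as a statement about the pair, N7-C8 and C5-C2 are about equally far along at the transition state of the substituted carbon at carbon path. Along the reaction path, the transition state is early in both paths.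

The charges come next, starting from the two ends of the acetyl-bearing reactant. For those atoms, the two paths are about the same in the charge on C5 and the charge on N7, all at the transition state. The alkyne carbons are where the two orientations can be told apart. The optimised structure on one path has -0.20 e on C8 at the transition state of the substituted carbon at nitrogen path and -0.08 e on C2. The rival structure has -0.16 e on C2 at the transition state of the substituted carbon at carbon path and -0.11 e on C8.

Beyond the saddle points lie the two ring products, which differ in where the trifluoromethyl group sits, and the reaction energy in electronic energy between the separate, relaxed molecules of the two sides at ωB97M-V/def2-TZVP//B3LYP-D3(BJ)/def2-SVP in the gas phase on the substituted carbon at nitrogen path, -65.3 kcal/mol, is higher than that on the substituted carbon at carbon path, -71.5 kcal/mol. A second pair of barriers remains, and the barrier in electronic energy above the separated molecules at B3LYP-D3(BJ)/def2-SVP in the gas phase on the substituted carbon at nitrogen path, 4.0 kcal/mol, is higher than that on the substituted carbon at carbon path, 2.0 kcal/mol.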